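Which groups sit on the reacting atoms can be read off the drawing: `O=[C:8](O)[CH2:5][NH:9]/[CH:2]=[CH:4]/O>>O=[C:8](O)[C@@H:4](O)/[CH:2]=[NH+:9]/[CH2-:5]`. A class here gathers steps in which the same bonds change; in this step a carbon-carbon bond forms, a carbon-carbon bond breaks, a carbon-nitrogen single bond becomes a double bond and a carbon-carbon double bond becomes a single bond; its fellow members are steps that start from one molecule, from a public data set, recomputed here. Membership goes by the changing bonds and by which of them share an atom, not by what else the molecule bears; the largest member has 9 non-hydrogen atoms.

What is the reactant? It is one open chain with no ring. C8 is the carbon of a carboxylic acid group and is bonded to the methylene carbon C5. C5 is bonded to N9, which bears one hydrogen. N9 is bonded to C2, which bears one hydrogen and is joined by a double bond to C4. C4 bears a hydroxyl group and one hydrogen.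

Which bonds change between these atoms? C5-C8 breaks and C8-C4 forms, so the carboxylic acid group passes from the methylene carbon to the hydroxyl-bearing carbon of the double bond. C4-C2 drops to a single bond.

What is new in the product, `[CH2-:5]/[NH+:9]=[CH:2]/[C@H:4](O)[C:8](=O)O`? C4 is now a stereocentre that bears the carboxylic acid group, the hydroxyl group and one hydrogen beside its bond to C2. N9 bears a formal positive charge, one hydrogen and a double bond to C2. C5, now bonded to N9 alone, bears two hydrogens and a formal negative charge.

The two barriers told here count from the minimum at the reactant end of the path; in this class one molecule passes through the saddle point; all at B3LYP-D3(BJ)/def2-SVP, geometries and harmonic frequencies too, as an ideal gas at 298.15 K and 1 atm. To the electronic barrier are added the changes in zero-point energy and thermal enthalpy and the entropy term, which is minus the temperature times the change in entropy. This step's barrier is 76.0 kcal/mol in electronic energy and 74.9 kcal/mol in free energy: a correction of -1.1 kcal/mol. 36 steps of the class are counted: their median correction is -2.3 kcal/mol, and four of five run from -3.8 kcal/mol to -0.8 kcal/mol; this step's correction lies inside that range. On a further step of the class take 2.3 kcal/mol off the electronic barrier and keep a margin of 1.5 kcal/mol: that held in at least four of five counted steps. Tried on this step: 76.0 kcal/mol with 2.3 kcal/mol taken off comes to 73.7 kcal/mol; the calculation gives 74.9 kcal/mol: 1.2 kcal/mol off, inside the margin.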